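Bonds to make and break in `CCC[C:5]1=[C:8](Cl)[CH2:7][O:3][C:6](=O)[CH2:2]1>>CCC[C:5]([C:8](Cl)=[CH2:7])=[CH2:2].O=[C:6]=[O:3]`: C2-C6 and C7-O3 are the two that break, and four other ring bonds change bond order. As drawn, from left to right, this step is a retro-hetero-Diels-Alder loss of carbon dioxide from a 3,6-dihydro-2-pyranone to a diene.

The reactant `CCC[C:5]1=[C:8](Cl)[CH2:7][O:3][C:6](=O)[CH2:2]1` is a six-membered cyclic ester. Going round the ring, C5 and C8 share the one carbon-carbon double bond, C8 is joined to the methylene carbon C7, C7 to the ring oxygen O3, O3 to the carbonyl carbon C6, C6 to the methylene carbon C2, and C2 back to C5. C5 carries an unbranched propyl chain and C8 carries a chlorine atom. C6 carries the carbonyl oxygen outside the ring, which has no label of its own in the reaction. C2 and C7 each bear two hydrogens and nothing else beyond their ring neighbours.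

The ring path from C7 to C2 runs through O3 and C6 one way and through C8 and C5 the other way. Cutting C2-C6 and C7-O3 releases C6 with its two oxygens as carbon dioxide, `O=[C:6]=[O:3]`, and O3-C6 rises to a double bond. The four carbons C2, C5, C8 and C7 remain as the open-chain diene `[CH2:7]=[C:8](Cl)[C:5](=[CH2:2])CCC`: C2-C5 rises to a double bond, C8-C7 rises to a double bond, and C5-C8 drops to a single bond. C2 and C7 are now methylene ends, and the propyl chain and the chlorine keep their places on C5 and C8.

Counted from the reactant at its lowest located minimum: electronic energies, gas phase, geometries from B3LYP-D3(BJ)/def2-SVP throughout. This step's barrier is 40.2 kcal/mol at B3LYP-D3(BJ)/def2-SVP and 45.5 kcal/mol at ωB97M-V/def2-TZVP: it moves by +5.3 kcal/mol. The 476 steps of its class computed alike show +5.8 kcal/mol in the median for that change, eight of ten between +4.9 kcal/mol and +7.3 kcal/mol: this step lies inside that span. What to allow for on a next step of this class computed alike: 1.5 kcal/mol around the barrier at B3LYP-D3(BJ)/def2-SVP with the class's median added, as in eight of ten or more of these steps. Tried on this step: 46.0 kcal/mol expected, 45.5 kcal/mol found at ωB97M-V/def2-TZVP: off by 0.5 kcal/mol, inside the allowance.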